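In `N#CC[C:8]#[N+:9][CH-:7][C:10]1=[C:3]([CH3:2])CCC1>>N#CC/[CH:8]=[N:9]/[CH:7]=[C:10]1/CCC[C:3]1=[CH2:2]`, the structure on the left has a methyl group, C2, on the ring carbon C3, and C3 is double-bonded to C10. The ring is a five-membered carbocycle. C10 carries C7, which has a formal negative charge and is bonded to N9, which has a formal positive charge. N9 is triply bonded to C8, and C8 bears a cyanomethyl group. H2 is bonded to C2 on the left and to C8 on the right: H2-C8 forms and H2-C2 breaks. In the same step C2-C3 rises to a double bond, C10-C7 rises to a double bond, C3-C10 drops to a single bond and C8-N9 drops from a triple to a double bond.

The step drawn here, read from left to right, is a [1,6] shift of hydrogen from a methyl group, cis to the dipole on the far carbon of the vinyl group, to the nitrile carbon of a C-vinyl nitrile ylide, giving a 2-azatriene.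

How high is the barrier to this shift, which kind of energy does that number count, and from which starting point? What follows is electronic energy at ωB97M-V/def2-TZVP on geometries from B3LYP-D3(BJ)/def2-SVP in the gas phase, with each barrier counted from the reactant at its lowest located minimum, wherever nothing else is named. The hydrogen shift then meets a barrier of 20.5 kcal/mol at ωB97M-V/def2-TZVP//B3LYP-D3(BJ)/def2-SVP in the gas phase, in electronic energy, above the reactant at its lowest located minimum. The kinds of energy can now be taken in turn, starting from this bare electronic value. Zero-point energy is the first term to enter, and the step has a barrier of 18.3 kcal/mol at ωB97M-V/def2-TZVP//B3LYP-D3(BJ)/def2-SVP in the gas phase, in electronic energy with zero-point energy, above the reactant at its lowest located minimum. At B3LYP-D3(BJ)/def2-SVP in the gas phase, electronic energy with zero-point energy in place of electronic energy lowers the barrier, counted from the reactant at its lowest located minimum, by 2.2 kcal/mol. Enthalpy comes next, with a barrier of 17.4 kcal/mol at ωB97M-V/def2-TZVP//B3LYP-D3(BJ)/def2-SVP in the gas phase, in enthalpy, above the reactant at its lowest located minimum.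

The free energy of activation is the difference in Gibbs free energy between the saddle point and the reactant, the quantity that enters the rate of a step. In free energy the shift has a barrier of 19.5 kcal/mol at ωB97M-V/def2-TZVP//B3LYP-D3(BJ)/def2-SVP in the gas phase, in free energy (harmonic, 1 atm), above the reactant at its lowest located minimum. At B3LYP-D3(BJ)/def2-SVP in the gas phase, free energy (harmonic, 1 atm) in place of electronic energy moves the barrier, counted from the reactant at its lowest located minimum, by 1.0 kcal/mol: the two values count as about the same. The treatment of the low modes is the next setting to change. The step then has a barrier of 19.3 kcal/mol at ωB97M-V/def2-TZVP//B3LYP-D3(BJ)/def2-SVP in the gas phase, in free energy (low modes after Grimme, 1 atm), above the reactant at its lowest located minimum. At B3LYP-D3(BJ)/def2-SVP in the gas phase, free energy (low modes after Grimme, 1 atm) in place of electronic energy lowers the barrier, counted from the reactant at its lowest located minimum, by 1.2 kcal/mol. The standard state remains. For the harmonic treatment the step has a barrier of 19.5 kcal/mol at ωB97M-V/def2-TZVP//B3LYP-D3(BJ)/def2-SVP in the gas phase, in free energy (harmonic, 1 M), above the reactant at its lowest located minimum, and for the low-mode treatment it has a barrier of 19.3 kcal/mol at ωB97M-V/def2-TZVP//B3LYP-D3(BJ)/def2-SVP in the gas phase, in free energy (low modes after Grimme, 1 M), above the reactant at its lowest located minimum.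

Every count so far has started from the reactant at its lowest located minimum. The minimum at the reactant end of the path is a starting point of its own. From there the step has a barrier of 17.5 kcal/mol at ωB97M-V/def2-TZVP//B3LYP-D3(BJ)/def2-SVP in the gas phase, in electronic energy, above the minimum at the reactant end of the path.

Where does the step lead? The step has a -20.9 kcal/mol reaction energy at ωB97M-V/def2-TZVP//B3LYP-D3(BJ)/def2-SVP in the gas phase, in electronic energy, between the minima at the two ends of the path. The shift has a -15.7 kcal/mol reaction energy at B3LYP-D3(BJ)/def2-SVP in the gas phase, in electronic energy, between the minima at the two ends of the path.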